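`C=C/[CH:2]=[N+:5](\C)[CH2-:9].CCO[C:7]#[CH:6]`

Five atoms make up the ring in which the bonds change, C2, N5 and C9 from one molecule and C6 and C7 from the other: `C=C/[CH:2]=[N+:5](\C)[CH2-:9].CCO[C:7]#[CH:6]>>C=C[C@@H:2]1[N:5](C)[CH2:9][C:7](OCC)=[CH:6]1`. The step drawn here, read from left to right, is a 1,3-dipolar cycloaddition of an azomethine ylide to an alkyne.

Two molecules stand on the left. The ylide `C=C/[CH:2]=[N+:5](/[CH2-:9])C` is an open chain of three reacting atoms, C2, N5 and C9, with a double bond drawn between C2 and N5, a formal plus charge on N5 and a formal minus charge on C9. A vinyl group sits on C2, a methyl group sits on N5, and C9 is a methylene end. The alkyne `[CH:6]#[C:7]OCC` has a triple bond between C6 and C7: C6 is the terminal carbon with its hydrogen, and C7 carries an ethoxy group through oxygen.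

One molecule stands on the right, `C=C[C@H:2]1[CH:6]=[C:7](OCC)[CH2:9][N:5]1C`, a five-membered ring holding one nitrogen. Two bonds are new: C2-C6 forms between the vinyl-bearing carbon and the terminal alkyne carbon, and C9-C7 forms between the methylene end and the ethoxy-bearing carbon. C2-N5 drops to a single bond, and C6-C7 drops to a double bond inside the ring. Both formal charges are gone from the drawing, and C2 is a stereocentre in the product, drawn with one configuration.

Geometries, harmonic frequencies and energies are all computed at B3LYP-D3(BJ)/def2-SVP in the gas phase; a reaction energy here is the product side's energy less the reactant side's, taken between the separate, relaxed molecules of the two sides; throughout this class two molecules become one; each species counts as an ideal gas at 1 atm, 298.15 K. This step's reaction energy: -87.3 kcal/mol in electronic energy, -69.1 kcal/mol in free energy; the correction is +18.2 kcal/mol. +14.6 kcal/mol is the entropy term by itself: two freely moving molecules have become one, which trades translation and rotation for vibration; beside the entropy term stands +3.6 kcal/mol of zero-point energy and thermal enthalpy. For the 22,021 computed steps of whatever class in which two molecules become one, the largest with 28 non-hydrogen atoms, around a median of +18.1 kcal/mol, four in five of the corrections lie from +16.1 kcal/mol to +19.7 kcal/mol; for a step whose class is not counted, that gives: electronic reaction energy plus 18.1 kcal/mol, margin 2.0 kcal/mol. The margin is too narrow for some kinds of joining, though, whose correction is only about 15 kcal/mol. Set apart as this class, 482 counted steps show a median correction of +17.9 kcal/mol, with +16.3 kcal/mol to +19.5 kcal/mol for four in five; this step lies inside that range. The class's rule gives a further step's reaction energy in free energy as its electronic reaction energy plus 17.9 kcal/mol, give or take 1.6 kcal/mol, as far as that range reaches from the median; neither margin says how accurate a reaction energy is at this level: each measures the spread of the correction. Here the rule by the count of molecules yields -69.2 kcal/mol and the calculation -69.1 kcal/mol: a gap of 0.1 kcal/mol, inside that rule's margin of 2.0 kcal/mol. The class's rule, worked likewise: -87.3 kcal/mol plus 17.9 kcal/mol gives -69.4 kcal/mol, 0.3 kcal/mol from the computed -69.1 kcal/mol, inside the class's margin of 1.6 kcal/mol; of the two the rule by the count of molecules lands nearer.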